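Two bonds have to break in `CC[O:9][C:4]1(CC(F)F)[N:5]=[N:3]1>>CC[O:9][C:4]CC(F)F.[N:5]#[N:3]`: C4-N5 and C4-N3. No new bond has to be made. I read the left side now. C4, N5 and N3 make a three-membered ring. C4 also carries O9 of the ethoxy group and the methylene end of the difluoroethyl chain. N5-N3 is drawn double in the ring. On the right, that pair of atoms stands alone as `N#N`, drawn triple. C4 is left in `CC[O:9][C:4]CC(F)F` with two neighbours, O9 and the methylene carbon.

The step drawn here, read from left to right, is a loss of dinitrogen from a diazirine to a carbene.

I fix my structures next. The saddle point and the minima on both sides are optimised at B3LYP-D3(BJ)/def2-SVP. Every other level I use is a single point on those same structures. Three questions are open. How high is the barrier at the geometry's own level? What does each other level give for it? What reaction energy comes with each? I take them one at a time.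

I need energies now. Unless the sentence names something else, read every energy as electronic energy at B3LYP-D3(BJ)/def2-SVP in the gas phase and every barrier as measured from the reactant at its lowest located minimum. I start at the geometry's own level, where the calculation gives a 25.7 kcal/mol barrier in electronic energy above the reactant at its lowest located minimum at B3LYP-D3(BJ)/def2-SVP in the gas phase. For the whole step I have a -2.4 kcal/mol reaction energy in electronic energy between the separate, relaxed molecules of the two sides at B3LYP-D3(BJ)/def2-SVP in the gas phase.

Now I change the level and keep the structures. M06-2X/6-311+G(d,p) comes next. On the same saddle point and minima, the step shows a 30.6 kcal/mol barrier in electronic energy above the reactant at its lowest located minimum at M06-2X/6-311+G(d,p)//B3LYP-D3(BJ)/def2-SVP in the gas phase. Going from B3LYP-D3(BJ)/def2-SVP to M06-2X/6-311+G(d,p)//B3LYP-D3(BJ)/def2-SVP, in electronic energy in the gas phase, raises the barrier, counted from the reactant at its lowest located minimum, by 4.9 kcal/mol. The whole step carries a -6.6 kcal/mol reaction energy in electronic energy between the separate, relaxed molecules of the two sides at M06-2X/6-311+G(d,p)//B3LYP-D3(BJ)/def2-SVP in the gas phase.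

I write that down and move on to the remaining level, ωB97X-D/def2-TZVP. The same structures yield a 28.3 kcal/mol barrier in electronic energy above the reactant at its lowest located minimum at ωB97X-D/def2-TZVP//B3LYP-D3(BJ)/def2-SVP in the gas phase. Going from B3LYP-D3(BJ)/def2-SVP to ωB97X-D/def2-TZVP//B3LYP-D3(BJ)/def2-SVP, in electronic energy in the gas phase, raises the barrier, counted from the reactant at its lowest located minimum, by 2.6 kcal/mol. For the whole step I end with a -7.2 kcal/mol reaction energy in electronic energy between the separate, relaxed molecules of the two sides at ωB97X-D/def2-TZVP//B3LYP-D3(BJ)/def2-SVP in the gas phase.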